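In `C/[C:2]([CH3:8])=[C:5](\c1ccc(F)cc1)[CH:7]=[O:1]>>C[C:2](=[CH2:8])/[C:5](c1ccc(F)cc1)=[CH:7]\[OH:1]` the forecaster thought first of a cyclic path for the hydrogen.

As drawn, from left to right, this step is a [1,5] sigmatropic shift of hydrogen from a methyl group, cis to the carbonyl group, to the oxygen of an enone or enal, giving a dienol.

Before any number, what does the drawing itself fix? H8 sits on C8 of the methyl group. C8 is joined to C2, C2 to C5, C5 to C7 and C7 to O1, so H8 has to cross between two atoms that share no bond. H8-C8 breaks and H8-O1 forms. C8-C2 and C5-C7 each rise to a double bond, while C2-C5 and C7-O1 each drop to a single bond. The fluorophenyl ring stays on C5 throughout.

What would such a crossing cost? The forecaster reasoned that the barrier would be raised by the distance the hydrogen would have to bridge between a carbon and an oxygen. It reasoned that the step would run uphill because a carbon-oxygen double bond would be traded for a weaker carbon-carbon double bond and a hydroxyl. The forecaster concluded that the transition state would be late and product-like. It expected H8-C8 to be stretched well beyond its normal length. It also expected H8-O1 to be fairly short already, with the hydrogen standing past the midpoint and nearer to O1.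

Any height needs its terms stated first: what follows is free energy (low modes after Grimme, 1 atm) at B3LYP-D3(BJ)/def2-TZVP on geometries from B3LYP-D3(BJ)/def2-SVP in the gas phase, with each barrier counted from the reactant at its lowest located minimum, wherever nothing else is named. How high, then, is the crossing? The barrier in free energy (low modes after Grimme, 1 atm) above the reactant at its lowest located minimum in the gas phase, always with the saddle point and the minima on both sides as optimised at B3LYP-D3(BJ)/def2-SVP, comes to 23.8 kcal/mol at B3LYP-D3(BJ)/def2-SVP, 26.9 kcal/mol at M06-2X/6-311+G(d,p), 29.3 kcal/mol at M06-2X/6-31G(d), 27.1 kcal/mol at ωB97X-D/def2-TZVP and 25.0 kcal/mol at B3LYP-D3(BJ)/def2-TZVP. The blind forecast of 36.0 kcal/mol for the barrier in free energy (low modes after Grimme, 1 atm) above the reactant at its lowest located minimum at B3LYP-D3(BJ)/def2-TZVP//B3LYP-D3(BJ)/def2-SVP in the gas phase lies 11.0 kcal/mol over the calculated value.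

Where does the product end up? The far side of the step comes at a reaction energy of 8.4 kcal/mol at B3LYP-D3(BJ)/def2-TZVP//B3LYP-D3(BJ)/def2-SVP in the gas phase, in free energy (low modes after Grimme, 1 atm), between the reactant and the product, each at its lowest located minimum.

Does a surrounding medium move the height of the crossing? The barrier, counted from the reactant at its lowest located minimum, moves by 0.7 kcal/mol on the way from the gas phase into the SMD (solvation model based on density) continuum model of acetonitrile, at B3LYP-D3(BJ)/def2-SVP, in electronic energy: the two values count as about the same.

Is there a single crossing, and does it belong to this motion? The optimised saddle point carries a single imaginary frequency of 1747i cm-1. The path runs in one stage.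

Where does H8 stand at that point? The carbon side starts from an H8-C8 distance of 1.10 Å at the reactant end of the path. The saddle point has an H8-C8 distance of 1.39 Å at the transition state. The forecast of 1.42 Å for H8-C8 is 0.03 Å longer than the calculated value and counts as a hit.

The oxygen side needs the same check. The path ends with an H8-O1 distance of 0.97 Å at the product end of the path, and the saddle point has an H8-O1 distance of 1.25 Å at the transition state. The forecast of 1.27 Å for H8-O1 is 0.02 Å longer than the calculated value and counts as a hit.

Lengths alone leave the electrons unexamined, and a further measure needs its terms: the charges are IAO charges and the bond orders are of Wiberg's kind, in the IAO basis, at B3LYP-D3(BJ)/def2-SVP. What does the hydrogen carry on its way? The calculation assigns H8 with a charge of 0.16 e at the reactant end of the path and H8 with a charge of 0.27 e at the transition state.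

What of the frame around it? The saddle point has C8-C2 with a bond order of 1.38, C5-C7 with a bond order of 1.37 and C2-C5 with a bond order of 1.31. The carbonyl end stands at C7-O1 with a bond order of 1.44.

Which atoms share the motion of the imaginary mode? H8-O1 makes up 54% of the stretching of the two forming and breaking bonds in the imaginary mode, and H8-C8 makes up 46% of the stretching of the two forming and breaking bonds in the imaginary mode.

One question remains: how far along the path does the saddle point lie? The two bonds to H8 stand at H8-C8 with a bond order of 0.43 at the transition state and H8-O1 with a bond order of 0.42. H8-C8 has made 55% of its change in bond order, and H8-O1 has made 51% of its change in bond order. The two forming and breaking bonds have made 53% of their change in bond order on average. The blind forecast that the transition state would be late does not hold: this is a central transition state.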